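What could be seen before any number existed? The drawn reaction, `CC[O-:3].C[CH:4](C)[Br:8]>>CC[O:3][CH:4](C)C.[Br-:8]`, and the list of bonds that change. An anionic oxygen, O3, sits at the end of an ethyl chain. C4 carries two methyl groups, one hydrogen and Br8. The bond O3-C4 forms and the bond C4-Br8 breaks, and bromide leaves with the negative charge. What could not be seen was any length, any energy or any charge at the saddle point. For naming, partner A is `CC[O-:3]`, which bears O3, and partner B is `C[CH:4](C)[Br:8]`, which bears C4 and Br8.

How did the forecaster get from the drawing to a barrier? The forecaster reasoned that the two methyl groups on C4 would hamper the approach of the oxygen and push the barrier up. It reasoned that the surrounding medium would favour the concentrated charge of the free anion over the spread charge of the transition state, and that this would add to the barrier. Bromide was expected to leave readily, which should take something off again. Bringing two molecules into one was expected to cost free energy on top.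

And the geometry? The forecaster thought that the carbon-bromine bond should be visibly stretched at the saddle point. The forecaster argued that a secondary carbon would keep the new carbon-oxygen contact long. The forecaster judged that making and breaking would have gone comparably far, and that nothing in the energy balance would push the saddle point toward either end. Its guess for the position was therefore central.

What has to be known first is whether the passage is one event. In the calculation, the path has a single stage, and the saddle point has a single imaginary frequency of 337i cm-1. Which stretching carries that mode? Here of the stretching of the two forming and breaking bonds in the imaginary mode, O3-C4 makes up 58%.

How long is the new contact? The optimised structure has O3-C4 at 2.49 Å at the transition state, set against O3-C4 at 1.44 Å at the product end of the path. The blind forecast of 2.10 Å for O3-C4 at the transition state was 0.39 Å too short.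

How long has the bond to bromine become? The path starts with C4-Br8 at 2.03 Å at the reactant end of the path, and the saddle point shows C4-Br8 at 2.43 Å at the transition state. On this second length, the forecast of 2.50 Å for C4-Br8 was 0.07 Å too long, which counts as a hit. The three reacting atoms make an angle O3-C4-Br8 of 155° at the transition state.

Lengths alone do not tell how far a bond has come, so a measure is needed: charges are IAO charges and bond orders are Wiberg bond orders in the IAO basis, at B3LYP-D3(BJ)/ma-def2-SVP (with p functions on hydrogen). By that measure O3-C4 stands at 20% of its change in bond order at the transition state, while C4-Br8 stands at 43% of its change in bond order. Breaking is thus further ahead of making than the forecaster's guess of comparable progress suggested. Where has the charge gone? Br8 goes from a charge of -0.20 e on Br8 at the reactant end of the path to a charge of -0.59 e on Br8 at the transition state. O3 goes from a charge of -1.01 e on O3 at the reactant end of the path to a charge of -0.87 e on O3 at the transition state. Averaging the two bonds, on average the two forming and breaking bonds stand at 32% of their change in bond order. As to where the saddle point lies along the way: the blind forecast that the transition state would be central does not hold: this is an early transition state.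

Only now the energies, and they need a convention: what follows is free energy (harmonic, 1 atm) at ωB97M-V/def2-TZVP on geometries from B3LYP-D3(BJ)/ma-def2-SVP (with p functions on hydrogen) in a conductor-like polarizable continuum model of acetonitrile wherever nothing else is named, with each barrier counted from the separated molecules; the geometries were optimised in that medium too. What does reaching this geometry cost each molecule? The answer is that the electronic distortion energy of partner A at B3LYP-D3(BJ)/ma-def2-SVP (with p functions on hydrogen) in a conductor-like polarizable continuum model of acetonitrile, 0.1 kcal/mol, is smaller than that of partner B, 10.1 kcal/mol. Between the deformed molecules the calculation finds an electronic interaction energy of -5.1 kcal/mol between the two distorted partners at the transition state at B3LYP-D3(BJ)/ma-def2-SVP (with p functions on hydrogen) in a conductor-like polarizable continuum model of acetonitrile. What lies at the far end? The two sides are separated by a reaction energy in free energy (harmonic, 1 atm) between the separate, relaxed molecules of the two sides at ωB97M-V/def2-TZVP//B3LYP-D3(BJ)/ma-def2-SVP (with p functions on hydrogen) in a conductor-like polarizable continuum model of acetonitrile that comes to -49.1 kcal/mol. How high, finally, is the saddle point? The climb comes out as a barrier in free energy (harmonic, 1 atm) above the separated molecules at ωB97M-V/def2-TZVP//B3LYP-D3(BJ)/ma-def2-SVP (with p functions on hydrogen) in a conductor-like polarizable continuum model of acetonitrile that comes to 16.0 kcal/mol. The blind forecast of 21.0 kcal/mol for the barrier in free energy (harmonic, 1 atm) above the separated molecules at ωB97M-V/def2-TZVP//B3LYP-D3(BJ)/ma-def2-SVP (with p functions on hydrogen) in a conductor-like polarizable continuum model of acetonitrile was 5.0 kcal/mol too high.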